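`N(c1nc(cs1)C)C(=O)c1cc(cc(c1)F)Oc1c[n:8]c[nH]c1=[18O].C[CH2:6][Br:1]`

Student: What happens between this substrate and the bromoethane, and how much does it cost?

Tutor: The two bonds to watch are N8-C6 and C6-Br1, and the drawing shows what becomes of them: `N(c1nc(cs1)C)C(=O)c1cc(cc(c1)F)Oc1c[n:8]c[nH]c1=[18O].C[CH2:6][Br:1]>>c1(scc(C)n1)NC(c1cc(cc(Oc2c([nH]c[n+:8](c2)[CH2:6]C)=[18O])c1)F)=O.[Br-:1]`. Reading left to right, N8-C6 forms and C6-Br1 breaks. The drawing shows a substitution of halide by the ring nitrogen of a pyridine-type ring.

Now look at what sits around the reacting atoms. N8 stands in a six-membered ring and bears no hydrogen. One of its carbon neighbours is joined to the ring carbon that holds the aryl ether oxygen. Its other carbon neighbour lies between N8 and the second ring nitrogen, which does bear a hydrogen. C6 is a methylene carbon carrying a methyl group and Br1. In the product, N8 has a positive formal charge and bromide stands alone.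

So how long are the two bonds at the saddle point? The optimised structure has N8-C6 at 1.90 Å and C6-Br1 at 2.56 Å in the transition structure. For comparison, the two outer pictures have a C6-Br1 separation of 1.95 Å at the path's reactant end and N8-C6 at 1.49 Å at the path's end. What angle do N8, C6 and Br1 make at the saddle point? The computation returns N8-C6-Br1 at 164° at the saddle.

What are the bond orders there? Here Wiberg bond orders and charges are from GFN2-xTB. The saddle point carries a bond order of 0.39 for N8-C6 at the transition state and a bond order of 0.48 for C6-Br1.

Which partner gives electrons? The substrate has given up charge at the transition state, and the bromoethane has taken up charge at the transition state.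

Finally, how high is the climb? OrbMol v2 (a neural network potential) gave both energies and geometries. Numbers mean gas-phase free energy (298 K and 1 atm, Grimme's treatment of low modes), counted from the complex of the two partners, if nothing else is said. This step comes out with a 40.1 kcal/mol barrier. One initial conformer stands behind the barrier. The potential aims to copy ωB97M-V with def2-TZVPD.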